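`FC(F)(F)[CH:4]=[CH2:7].C[C:8](=[O:5])[O:10][OH:6]`

Two bonds from carbon to O6 have to be made, C7-O6 and C4-O6 both form, and with them H6-O5 forms, while O6-H6 breaks and O6-O10 breaks. The alkene `FC(F)(F)[CH:4]=[CH2:7]` carries its trifluoromethyl group on C4 and has a methylene end at C7. The peracid `C[C:8](=[O:5])[O:10][OH:6]` holds O6 at the end of a chain: O6 is bonded to H6 on one side and to O10 on the other, and O10 is bonded to C8, which bears the doubly bonded O5. In the products, `FC(F)(F)[C@@H:4]1[CH2:7][O:6]1` is a three-membered ring of C4, C7 and O6, and `C[C:8]([OH:5])=[O:10]` is the acid in which the former H6 stands on O5. As drawn, C7-C4 drops to a single bond, C8-O5 drops to a single bond, and O10-C8 rises to a double bond. The oxygen atom O6 is thus handed from the peracid to the alkene, and H6 passes from O6 to O5 within the peracid in the same step.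

How high is the saddle point of this oxygen transfer, and how does the answer depend on the level at which the energy is evaluated? The saddle point and the minima on both sides were optimised at B3LYP-D3(BJ)/def2-SVP; every other level is a single point on those structures. As a convention, energies are given in electronic energy at B3LYP-D3(BJ)/def2-SVP in the gas phase, unless something else is named, and a barrier is counted from the separated molecules. For the geometry's own level the calculation finds an 18.2 kcal/mol barrier in electronic energy above the separated molecules at B3LYP-D3(BJ)/def2-SVP in the gas phase. The step comes with a reaction energy in electronic energy between the separate, relaxed molecules of the two sides at B3LYP-D3(BJ)/def2-SVP in the gas phase that comes to -46.4 kcal/mol.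

What does the dispersion term contribute? With the correction left out, the result is a 21.6 kcal/mol barrier in electronic energy above the separated molecules at B3LYP/def2-SVP//B3LYP-D3(BJ)/def2-SVP in the gas phase. In the computed breakdown, at B3LYP-D3(BJ)/def2-SVP, in electronic energy, the D3(BJ) dispersion term lowers the barrier, counted from the separated molecules, by 3.4 kcal/mol.

What does the other basis set give with these same two descriptions? With the correction kept, the climb comes out as a 16.6 kcal/mol barrier in electronic energy above the separated molecules at B3LYP-D3(BJ)/6-31G(d)//B3LYP-D3(BJ)/def2-SVP in the gas phase. As a difference, set against B3LYP-D3(BJ)/def2-SVP, B3LYP-D3(BJ)/6-31G(d)//B3LYP-D3(BJ)/def2-SVP lowers the barrier, counted from the separated molecules, by 1.6 kcal/mol, both in electronic energy in the gas phase. The variant that omits the correction yields a 20.0 kcal/mol barrier in electronic energy above the separated molecules at B3LYP/6-31G(d)//B3LYP-D3(BJ)/def2-SVP in the gas phase. Here set against B3LYP-D3(BJ)/def2-SVP, B3LYP/6-31G(d)//B3LYP-D3(BJ)/def2-SVP raises the barrier, counted from the separated molecules, by 1.9 kcal/mol, both in electronic energy in the gas phase.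

Two further levels remain. One of them has a 27.8 kcal/mol barrier in electronic energy above the separated molecules at ωB97X-D/def2-SVP//B3LYP-D3(BJ)/def2-SVP in the gas phase. For it, set against B3LYP-D3(BJ)/def2-SVP, ωB97X-D/def2-SVP//B3LYP-D3(BJ)/def2-SVP raises the barrier, counted from the separated molecules, by 9.7 kcal/mol, both in electronic energy in the gas phase. Its energy balance is a reaction energy in electronic energy between the separate, relaxed molecules of the two sides at ωB97X-D/def2-SVP//B3LYP-D3(BJ)/def2-SVP in the gas phase that comes to -52.1 kcal/mol. The other level has a 31.7 kcal/mol barrier in electronic energy above the separated molecules at M06-2X/6-311+G(d,p)//B3LYP-D3(BJ)/def2-SVP in the gas phase. It comes with a reaction energy in electronic energy between the separate, relaxed molecules of the two sides at M06-2X/6-311+G(d,p)//B3LYP-D3(BJ)/def2-SVP in the gas phase that comes to -53.2 kcal/mol. For this level, set against B3LYP-D3(BJ)/def2-SVP, M06-2X/6-311+G(d,p)//B3LYP-D3(BJ)/def2-SVP raises the barrier, counted from the separated molecules, by 13.5 kcal/mol, both in electronic energy in the gas phase. Outside that comparison, ωB97M-V/def2-TZVP, which benchmarks usually find more accurate, gives this step a barrier of 29.4 kcal/mol on the same geometries. ωB97M-V/def2-TZVP also gives this step a reaction energy of -47.9 kcal/mol, though there it is not clearly the better level.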